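`[Pd+:3](<-[OH:1][B-:6](O)(O)[c:4]1ccc(cc1)F)(<-[P:5](C(C)(C)C)(C(C)(C)C)C(C)(C)C)[c:2]1cn(/c(s1)=N\C(=O)OCC)-c1cc(C(F)(F)F)ccc1`

Pd3 holds on to C2 of the thiazoline ring and to P5 on both sides of the step, and O1 sits between Pd3 and B6 from start to end. The ring nitrogen carries the trifluoromethylphenyl group, and the nitrogen outside the ring carries an ethyl carbamate. Here is the step, with a borate on the left and boric acid on the right: `[Pd+:3](<-[OH:1][B-:6](O)(O)[c:4]1ccc(cc1)F)(<-[P:5](C(C)(C)C)(C(C)(C)C)C(C)(C)C)[c:2]1cn(/c(s1)=N\C(=O)OCC)-c1cc(C(F)(F)F)ccc1>>[Pd:3](<-[OH:1][B:6](O)O)([c:4]1ccc(F)cc1)(<-[P:5](C(C)(C)C)(C(C)(C)C)C(C)(C)C)[c:2]1cn(-c2cc(C(F)(F)F)ccc2)/c(s1)=N\C(OCC)=O`. The change drawn is a transmetalation from boron to palladium. At the start Pd3 carries a positive charge and B6 a negative one, with three oxygens and the fluorophenyl carbon C4 around it. OrbMol v2 (a neural network potential) gave structures and energies. The phosphine is tri-tert-butylphosphine, bound through P5. C4 already touches Pd3 at the start, though the drawing shows no bond between the two. Pd3-C4 forms and C4-B6 breaks.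

The forecaster, working from the drawing alone, saw a cationic metal holding an electron-rich aryl group and reasoned that the contact already in place left little large-scale reorganisation to do. The ring of Pd3, O1, B6 and C4 only had to pass electron density from the C4-B6 bond over to the metal. The negative charge on B6 made C4 a good donor, with the fluorine taking a little away, and the cationic metal was a strong acceptor, which pointed to a strong driving force in the gas phase. The main penalty it saw was the strongly donating phosphine facing the arriving carbon, along with the tert-butyl groups crowding the site, and it judged that this kept the barrier from vanishing while leaving it modest. It pictured the product as a neutral diaryl palladium holding boric acid weakly through O1, clearly downhill from charge neutralisation and the loss of a strained ring, partly offset by the weak oxygen bond. At the transition state it placed the breaking bond moderately stretched and the forming bond well on its way, an early-to-middle saddle.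

Now the calculation. Pd3-C4 goes from 2.37 Å in the form it leaves to 2.14 Å in the transition state and to 2.02 Å in the form it reaches. On the forming bond at the transition state the forecaster named 2.25 Å, which is 0.11 Å too long. In the form it leaves C4-B6 is 1.64 Å, at the saddle point 1.96 Å. The guess for the breaking bond at the transition state, 1.82 Å, ended up 0.14 Å too short. At the transition state the four atoms on Pd3 pair off, C4 across from P5 and O1 across from C2. Pd3-C2 stays at 1.98 Å throughout. In the form it leaves Pd3-P5 is 2.35 Å, at the transition state 2.39 Å, in the form it reaches 2.50 Å. At the saddle point B6-O1 reads 1.49 Å; it is 1.59 Å in the form it leaves and 1.40 Å in the form it reaches. At the transition state the sum of the three oxygen-boron-oxygen angles at B6 comes to 341°; it is 328° in the form it leaves and 360° in the form it reaches. The angle C4-Pd3-O1 is 68° in the form it leaves, 77° at the saddle point and 83° in the form it reaches.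

Counting starts at the starting minimum, with gas-phase electronic energy, save where noted. The path passes through a saddle point 6.4 kcal/mol above the start in electronic energy and carries a barrier of 5.8 kcal/mol in free energy at 298 K, Grimme's treatment of low modes. The path began from one starting conformer. On the barrier in electronic energy the forecaster offered 9.0 kcal/mol, which is 2.6 kcal/mol too high. The potential aims to copy ωB97M-V with def2-TZVPD. The step ends 9.6 kcal/mol below its start in electronic energy, and in free energy at 298 K the end lies at -11.0 kcal/mol against the start. For end minus start in electronic energy the forecast stood at -20.0 kcal/mol, 10.4 kcal/mol too low. The end minimum sits behind a return barrier of 16.0 kcal/mol in electronic energy. Just this step of the cycle was computed.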